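Which bonds are made and broken in `C[C@H:1]1[CH2:2][C:6](C2CCC2)=[N:9]1>>C/[CH:1]=[N:9]\[C:6](C1CCC1)=[CH2:2]`, and how high is the barrier?

Start with C2-C1, the one bond that breaks. C2-C6 rises to a double bond, N9-C1 rises to a double bond, and C6-N9 drops to a single bond. The step drawn here, read from left to right, is a four-electron ring opening of a 1-azetine.

Now take the reactant atom by atom. Its ring has four members, C1, C2, C6 and N9, and the one double bond of that ring joins C6 and N9. C1 is a stereocentre: it stands between C2 and N9 and carries a methyl group and a hydrogen. C2 is a methylene carbon with two hydrogens, bonded to C1 and C6. C6 bears no hydrogen; its remaining substituent is a cyclobutyl group, a second four-membered ring, attached through a single bond. N9 bears no hydrogen, and no atom in the molecule carries a formal charge. The cyclobutyl group and the methyl group hold none of the bonds that change, and they are drawn unaltered on both sides of the arrow.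

In the product the four-membered ring of C1, C2, C6 and N9 is gone, and these atoms form an open chain in the order C1, N9, C6, C2, with a double bond at each end. C1 is no stereocentre now: it bears its methyl group and one hydrogen, and that methyl group and C6 are drawn cis across the new double bond to N9. C2 is a terminal methylene group, and C6 bears the cyclobutyl group.

The geometries come from B3LYP-D3(BJ)/def2-SVP; the barriers, electronic energies in the gas phase, count from the reactant at its lowest located minimum. 38.4 kcal/mol at B3LYP-D3(BJ)/def2-SVP, 37.3 kcal/mol at B3LYP-D3(BJ)/def2-TZVP: this step's barrier moves by -1.1 kcal/mol between the two. The 328 steps of its class computed alike show -1.3 kcal/mol in the median for that change, eight of ten between -1.7 kcal/mol and -0.7 kcal/mol: this step lies inside that span. A next step of this class computed alike: its barrier at B3LYP-D3(BJ)/def2-SVP plus the class's median, give or take 0.6 kcal/mol, is what to expect at B3LYP-D3(BJ)/def2-TZVP: it held in eight of ten or more of these steps. Held against this step: the sum, 37.1 kcal/mol, lies 0.2 kcal/mol from the barrier at B3LYP-D3(BJ)/def2-TZVP, 37.3 kcal/mol: inside the allowance.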